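In `C[C:1](=O)[N:4](C)/[CH:5]=[N:3]/c1ccccc1Cl>>C[C:1](=O)[N:3](c1ccccc1Cl)/[CH:5]=[N:4]/C`, C1-N3 forms. C1-N4 breaks in the same step. As drawn, from left to right, this step is a 1,3-shift of an acyl group between the two nitrogens of an amidine. The reactant has an open-chain amidine unit with one carbon, C5, between two nitrogens, and C5 carries a single hydrogen. N4 is the singly bonded neighbour of C5: this nitrogen bears a methyl group and the acetyl group, whose carbonyl carbon is C1, and it has no hydrogen. N3 is the doubly bonded neighbour of C5 and bears a phenyl ring with a chlorine on the ring carbon ortho to the point of attachment. C1 carries the carbonyl oxygen and a methyl group besides its bond to nitrogen. N3 and N4 are both joined to C5, so the acetyl group has its two possible nitrogens one carbon apart. In the product, N3 bears C1, C5 and the chlorophenyl ring; N4-C5 rises to a double bond, C5-N3 drops to a single bond, and N4 bears its methyl group and C5. The geometries come from B3LYP-D3(BJ)/def2-SVP; the barriers, electronic energies in the gas phase, count from the reactant at its lowest located minimum. At B3LYP/def2-SVP this step's barrier is 39.1 kcal/mol, at B3LYP-D3(BJ)/def2-SVP 38.6 kcal/mol: a move by -0.5 kcal/mol. In its class, 76 steps computed alike, the same change comes to -0.2 kcal/mol in the median and to between -1.0 kcal/mol and +0.7 kcal/mol in eight of ten: this step lies inside that span. -0.2 kcal/mol: so small is the class's median move between B3LYP/def2-SVP and B3LYP-D3(BJ)/def2-SVP; for a next step of this class computed alike the allowance is what matters, 0.9 kcal/mol around the barrier at B3LYP/def2-SVP with the median added; eight of ten or more of the counted steps lay inside. Left as it stands, this step's 39.1 kcal/mol at B3LYP/def2-SVP lies 0.5 kcal/mol from its barrier at B3LYP-D3(BJ)/def2-SVP; once the median is added the distance is 0.3 kcal/mol (the sum: 38.9 kcal/mol): within the allowance. This step is itself among the 76 steps counted.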